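`CC(C)C/[C:8]([CH3:6])=[CH:2]/[CH:4]=[O:9]`

The bonds at issue are H6-O9, to be made, and H6-C6, to be broken, in `CC(C)C/[C:8]([CH3:6])=[CH:2]/[CH:4]=[O:9]>>CC(C)C[C:8](=[CH2:6])/[CH:2]=[CH:4]\[OH:9]`. The step drawn here, read from left to right, is a [1,5] sigmatropic shift of hydrogen from a methyl group, cis to the carbonyl group, to the oxygen of an enone or enal, giving a dienol. On the left stands the enal: the aldehyde carbon C4, doubly bonded to O9 and bearing one hydrogen, is joined to C2, which bears one hydrogen and a double bond to C8. C8 carries an isobutyl group and the methyl carbon C6, whose three hydrogens include H6. On the right stands the dienol, in which O9 belongs to a hydroxyl group on C4. H6 passes from C6 to O9, and C6 is left with two hydrogens as a methylene end on C8. C6-C8 rises to a double bond and C8-C2 drops to a single bond. C2-C4 rises to a double bond and C4-O9 drops to a single bond. Electronic energies in the gas phase are used throughout; each reaction energy is taken between the reactant and the product, each at its lowest located minimum; the geometries come from B3LYP-D3(BJ)/def2-SVP and stay the same at both levels. At M06-2X/def2-TZVP this step's reaction energy is 8.6 kcal/mol; at ωB97M-V/def2-TZVP it is 10.5 kcal/mol, a shift of +1.9 kcal/mol. In this class, with 153 steps counted, the median shift is +1.8 kcal/mol, with eight of ten between +1.5 kcal/mol and +2.0 kcal/mol; among those counted, this step lies inside that span. For a further step of this class, the estimate of the reaction energy at ωB97M-V/def2-TZVP is the value at M06-2X/def2-TZVP plus 1.8 kcal/mol, usually to within 0.3 kcal/mol, as far as that span reaches from the median; the margin tells how well the one level can stand in for the other in this class, not how accurate either is. On this step: 8.6 kcal/mol plus 1.8 kcal/mol gives 10.4 kcal/mol; the calculation at ωB97M-V/def2-TZVP has 10.5 kcal/mol; the difference, 0.1 kcal/mol, is inside the margin.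

How often such an estimate holds was counted on some computed cases of the class; for further cases it may hold less often.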